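Student: How high is the barrier when this amine borane meets this imine, and how far does the number differ from level to level?

Tutor: Start with the drawing, and read it slowly: `[BH3-:8][NH3+:9].C/[N:6]=[CH:3]/C1CCC1>>[BH2:8][NH2:9].C[NH:6][CH2:3]C1CCC1`. On the left, B8 carries H8 and two further hydrogens, with a formal minus charge, and N9 carries H9 and two further hydrogens, with a formal plus charge. In the imine, N6 bears a methyl group, and C3 bears one hydrogen and a ring of four carbons. C3-N6 is drawn as a double bond. On the right, the former H9 stands on N6 and the former H8 stands on C3, and B8 and N9 have lost their formal charges. Reading the two sides against each other, H9-N6 and H8-C3 form, H9-N9 and B8-H8 break, and C3-N6 drops to a single bond.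

As drawn, from left to right, this step is a transfer of two hydrogens from an amine borane to an imine.

The saddle point and the minima on both sides were optimised at B3LYP-D3(BJ)/def2-SVP. Every other level here is a single point on those structures. That leaves three open questions. How high does the saddle point stand above the two separate molecules? Where do the products lie? What does each level give for these two quantities?

Take the geometry's own level as the starting place. The level is B3LYP-D3(BJ)/def2-SVP in the gas phase and the energies are given in electronic energy, unless something else is named; a barrier is counted from the separated molecules. The step has a 4.6 kcal/mol barrier in electronic energy above the separated molecules at B3LYP-D3(BJ)/def2-SVP in the gas phase. For the two sides of the drawing, the calculation arrives at a reaction energy in electronic energy between the separate, relaxed molecules of the two sides at B3LYP-D3(BJ)/def2-SVP in the gas phase that comes to -26.4 kcal/mol.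

Now keep the structures and turn to B3LYP/6-31G(d). Here the step has a 13.3 kcal/mol barrier in electronic energy above the separated molecules at B3LYP/6-31G(d)//B3LYP-D3(BJ)/def2-SVP in the gas phase. The two sides of the drawing are separated by a reaction energy in electronic energy between the separate, relaxed molecules of the two sides at B3LYP/6-31G(d)//B3LYP-D3(BJ)/def2-SVP in the gas phase that comes to -24.4 kcal/mol. Set against the starting place, in electronic energy in the gas phase, the change from B3LYP-D3(BJ)/def2-SVP to B3LYP/6-31G(d)//B3LYP-D3(BJ)/def2-SVP raises the barrier, counted from the separated molecules, by 8.8 kcal/mol.

One level remains, on the same structures. The saddle point of the step now stands at an 11.4 kcal/mol barrier in electronic energy above the separated molecules at ωB97M-V/def2-TZVP//B3LYP-D3(BJ)/def2-SVP in the gas phase. For the two sides, the computed value is a reaction energy in electronic energy between the separate, relaxed molecules of the two sides at ωB97M-V/def2-TZVP//B3LYP-D3(BJ)/def2-SVP in the gas phase that comes to -27.3 kcal/mol. Against the starting place once more, in electronic energy in the gas phase, the change from B3LYP-D3(BJ)/def2-SVP to ωB97M-V/def2-TZVP//B3LYP-D3(BJ)/def2-SVP raises the barrier, counted from the separated molecules, by 6.8 kcal/mol.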